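A: Which bonds change in `CN(C)C(=O)[C:1]1=[C:8](Cl)[C@@H:3]2CC[C@H:9]1[C:6]2=[O:2]>>CN(C)C(=O)[C:1]1=[CH:9]CC[CH:3]=[C:8]1Cl.[C-:6]#[O+:2]`, and how high is the barrier of this step?

B: Start at the carbonyl carbon C6, which carries O2 and is bonded to C3 and C9. Each of those two carbons bears one hydrogen; C3 is bonded to C8, which bears the chlorine, and C9 is bonded to C1, which bears the dimethylamide group. C1 and C8 are joined by the drawn double bond, and two methylene carbons link C3 to C9. The step drawn here, read from left to right, is a cheletropic loss of carbon monoxide from a cyclic ketone to a diene. The reactant is a bicyclic ketone whose carbonyl group forms a one-carbon bridge across a six-membered ring. Two bonds break, C3-C6 and C9-C6, and C6 leaves with O2 as carbon monoxide, `[C-:6]#[O+:2]`, drawn with a triple bond, a negative formal charge on C6 and a positive one on O2. C3-C8 rises to a double bond, C1-C9 rises to a double bond, and C8-C1 drops to a single bond. The other product, `CN(C)C(=O)C1=CCCC=C1Cl`, is a conjugated diene in a six-membered ring.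

The barriers told here are electronic energies, all at B3LYP-D3(BJ)/def2-SVP; every structure stays as optimised in the gas phase; a solvent model changes the energy alone; every barrier is taken from the reactant at its lowest located minimum. For this step the calculation gives a barrier of 34.7 kcal/mol in the gas phase and of 35.1 kcal/mol in a conductor-like polarizable continuum model of toluene, and the shift is +0.4 kcal/mol. Across the 453 steps counted in this class, the same change of medium shifts the barrier by +1.1 kcal/mol in the median, and by +0.6 kcal/mol to +1.4 kcal/mol in eight of ten; this step belongs to those counted and lies below that span. When a further step of the class is taken up, add 1.1 kcal/mol to the value in the gas phase, and the result estimates that step's barrier in the conductor-like model of toluene; the margin on that is 0.5 kcal/mol (so far does the span reach from its median); the margin is on the shift alone, not on how true the continuum model is. On the present step 34.7 kcal/mol plus 1.1 kcal/mol comes out at 35.8 kcal/mol, while the conductor-like model of toluene gives 35.1 kcal/mol, and that leaves 0.7 kcal/mol, outside the margin; the barrier in the gas phase, left as it is, lies 0.4 kcal/mol from the value computed in the conductor-like model of toluene: nearer than the rule's estimate.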